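`COC(=O)[C:7]1=[C:6](C)[CH2:1][S@:2](=O)[O:9][CH2:4]1>>COC(=O)[C:7]([C:6](C)=[CH2:1])=[CH2:4].O=[S:2]=[O:9]`

`COC[C:7]1=[C:6](C)[CH2:1][S@:2](=O)[O:9][CH2:4]1>>COC[C:7]([C:6](C)=[CH2:1])=[CH2:4].O=[S:2]=[O:9]`

One class holds both reactions shown: taken from left to right as drawn, either one is a retro-hetero-Diels-Alder loss of sulfur dioxide from a sultine to a diene.

One group separates the two structures: the methoxycarbonyl member has a methoxycarbonyl group on C7, and the methoxymethyl member has a methoxymethyl group there. The left-hand side of each reaction holds one molecule, a six-membered ring of C1, S2, O9, C4, C7 and C6, with a double bond between C6 and C7 and a doubly bonded oxygen on S2. The right-hand side of each holds two molecules: an open-chain diene, with C1 as the methylene end on C6 and C4 as the methylene end on C7, and sulfur dioxide, built from S2, O9 and the doubly bonded oxygen of the ring. Two bonds break, C1-S2 and C4-O9, and the ring is gone. C1-C6 rises to a double bond, C7-C4 rises to a double bond, and O9-S2 rises to a double bond. C6-C7 drops to a single bond. On both sides the changed group stands on C7, an atom whose bonds change, and C7 is next to C4, one end of the broken C4-O9.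

A difference of 1.0 kcal/mol or less is too close to call; above that, the lower reaction energy is the more negative or less positive one; one definition serves both members: right-hand side less left-hand side, taken between the separate, relaxed molecules of the two sides; the four reaction energies are electronic energies, computed for the gas phase; structures are not part of the comparison: reactants and products are those optimised at B3LYP-D3(BJ)/def2-SVP for both levels.

The reaction energies at B3LYP-D3(BJ)/def2-SVP are 16.9 kcal/mol (the methoxycarbonyl member) and 17.0 kcal/mol (the methoxymethyl member): a difference of 0.1 kcal/mol, too close to call.

At B3LYP-D3(BJ)/def2-TZVP the reaction energy of the methoxycarbonyl member is 7.4 kcal/mol and that of the methoxymethyl member 5.8 kcal/mol, so that the methoxymethyl member lies 1.6 kcal/mol lower.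

The methoxymethyl member's reaction energy less the methoxycarbonyl member's equals the energy of an exchange on paper, in which the methoxymethyl member's reaction runs forwards and the methoxycarbonyl member's backwards.

Between B3LYP-D3(BJ)/def2-SVP and B3LYP-D3(BJ)/def2-TZVP the shifts in reaction energy are -9.5 kcal/mol for the methoxycarbonyl member, -11.2 kcal/mol for the methoxymethyl member: the difference goes from +0.1 kcal/mol to -1.6 kcal/mol, a change of 1.7 kcal/mol.

The count for this class covers 306 pairs built from 266 reactions: a reaction energy shifts by 10.7 kcal/mol in the median, a difference by 0.3 kcal/mol (sizes only); eight in ten differences change by 0.9 kcal/mol at most; ranking is possible at B3LYP-D3(BJ)/def2-SVP for 159 pairs: at B3LYP-D3(BJ)/def2-TZVP the ranking comes out the same in 130, opposite in none, too close to call in 29; the pairs counted for the class include this pair.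

If a further pair from the class is to be judged, carry the difference at B3LYP-D3(BJ)/def2-SVP over unchanged; eight times out of ten the difference at B3LYP-D3(BJ)/def2-TZVP lies within 0.9 kcal/mol of that; in 130 of the 159 ranked pairs the lower member stays the same; one reaction energy alone shifts by 10.7 kcal/mol in the median, at least double the 0.3 kcal/mol of a difference; the counts compare one setting with the other and give no verdict on either level.

Carried over unchanged, this pair's difference would be off by 1.7 kcal/mol, outside the 0.9 kcal/mol allowed; the call is too close at B3LYP-D3(BJ)/def2-SVP; at B3LYP-D3(BJ)/def2-TZVP the lower reaction energy belongs to the methoxymethyl member.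

How often such an estimate holds was counted on some computed cases of the class; for further cases it may hold less often.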